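I read the drawing first: `[CH2:5]=[CH:7]CN(c1[c:3]c([C@@H]2[C@@H](C)C2)nn1C1CCCCC1)C(=O)Cn1nc(-c2ccccc2)nn1>>c1([C@H]2C[C@@H]2C)nn(c2[c:3]1[C@H:7]([CH2:5])CN2C(Cn1nc(-c2ccccc2)nn1)=O)C1CCCCC1`. C3 is a pyrazole ring carbon and bears the radical. On one side of it sits the ring carbon with the methylcyclopropyl group. On the other sits the ring carbon with the amide nitrogen. That nitrogen carries the allyl group and the acyl group, and the cyclohexyl group stands on the ring nitrogen next to that carbon. C7 is the inner alkene carbon of the allyl group, and C5 is its terminal carbon. I commit to the bookkeeping now. One bond forms, C7-C3, and C5-C7 turns into a single bond.

In kind, the step is a closure of a five-membered ring by an aryl radical on an allyl group.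

What should the structures do? The forecaster reasoned that the radical at C3 is very reactive because its unpaired electron sits in a high-energy orbital with strong s character. It expected a strongly exothermic step with an early transition state. The forecaster thought the wider exterior angles of the five-membered ring should raise the barrier somewhat. It reasoned that the amide nitrogen and the neighbouring cyclohexyl group would restrict the allyl arm at some cost. The forecaster concluded that an early transition state should leave the forming bond long.

Now the transition state. Here I find a C7-C3 length of 2.25 Å in the transition structure, beside C5-C7 at 1.35 Å at the saddle point. The reactant has C5-C7 of length 1.32 Å at the reactant end. The product has C5-C7 of length 1.48 Å at the path's end, with C7-C3 of length 1.51 Å at the product end of the path. The blind guess of 2.25 Å for C7-C3 at the saddle was right to the printed digit.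

Next I need the energies. Energies are gas-phase electronic energy, measured from the reactant-side minimum. The source of both energies and geometries is a neural network potential named OrbMol v2. How high is the step? The calculation yields a 7.0 kcal/mol barrier. The blind forecast of 8.0 kcal/mol for the barrier lay 1.0 kcal/mol too high. Where does the step finish? I arrive at a reaction energy that comes to -27.4 kcal/mol from start to end of the path. The path was followed from one initial conformer. The potential aims to copy ωB97M-V with def2-TZVPD.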